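`CCC[C:5]1=[C:2](Cl)[CH2:8][N:9]=[N:6][CH2:4]1`

How high is the barrier of this step, when one saddle point can be quoted as several different numbers?

Start with what the drawing shows. C5 carries the propyl chain and C2 carries the chlorine, and these two atoms share the carbon-carbon double bond of the ring. Beside them stand the two methylene carbons: C4 is bonded to C5 and N6, and C8 is bonded to C2 and N9. N6 and N9 are joined by a double bond. The reactant is a six-membered ring.

The step as drawn is `CCC[C:5]1=[C:2](Cl)[CH2:8][N:9]=[N:6][CH2:4]1>>CCC[C:5]([C:2](Cl)=[CH2:8])=[CH2:4].[N:9]#[N:6]`.

The step drawn here, read from left to right, is a retro-Diels-Alder loss of dinitrogen from a 3,6-dihydropyridazine to a diene.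

Reading across the arrow, C8-N9 and C4-N6 break, N6-N9 rises to a triple bond, C8-C2 and C5-C4 rise to double bonds, and C2-C5 drops to a single bond. C8 and C4 end as the methylene ends of a diene that keeps its chlorine on C2 and its propyl chain on C5.

The forecaster pictured one pericyclic event in which both carbon-nitrogen bonds would stretch nearly synchronously. The forecaster reasoned that the triple bond and the conjugated diene should outweigh the bonds given up. It judged that neither the propyl group nor the chlorine should shift the energetics much. The forecaster reasoned that such stable products should bring an early transition state, and it expected a barrier well below that of a stepwise radical cleavage. It thought that gentle heating should be enough for a ring of this type.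

Now for the energies. Barriers are counted from the reactant at its lowest located minimum; unless something else is named they are given in electronic energy, in the gas phase, at ωB97M-V/def2-TZVP//B3LYP-D3(BJ)/def2-SVP.

For this saddle point the calculation gives a barrier in electronic energy above the reactant at its lowest located minimum at ωB97M-V/def2-TZVP//B3LYP-D3(BJ)/def2-SVP in the gas phase that comes to 14.0 kcal/mol.

The blind forecast of 33.0 kcal/mol for the barrier in electronic energy above the reactant at its lowest located minimum at ωB97M-V/def2-TZVP//B3LYP-D3(BJ)/def2-SVP in the gas phase lies 19.0 kcal/mol over the calculated value.

The next correction is the vibrational ground state. Here the step has a barrier in electronic energy with zero-point energy above the reactant at its lowest located minimum at ωB97M-V/def2-TZVP//B3LYP-D3(BJ)/def2-SVP in the gas phase that comes to 12.2 kcal/mol.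

Thermal terms enter next. With them the step shows a barrier in enthalpy above the reactant at its lowest located minimum at ωB97M-V/def2-TZVP//B3LYP-D3(BJ)/def2-SVP in the gas phase that comes to 12.3 kcal/mol.

The free energy of activation is the difference in free energy between the transition state and the reactant, taken at a set temperature and standard state.

For this step that quantity is a barrier in free energy (harmonic, 1 atm) above the reactant at its lowest located minimum at ωB97M-V/def2-TZVP//B3LYP-D3(BJ)/def2-SVP in the gas phase that comes to 12.6 kcal/mol.

The soft vibrations can be treated in a second way. That treatment yields a barrier in free energy (low modes after Grimme, 1 atm) above the reactant at its lowest located minimum at ωB97M-V/def2-TZVP//B3LYP-D3(BJ)/def2-SVP in the gas phase that comes to 12.3 kcal/mol.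

The remaining choice is the standard state. Here come a barrier in free energy (harmonic, 1 M) above the reactant at its lowest located minimum at ωB97M-V/def2-TZVP//B3LYP-D3(BJ)/def2-SVP in the gas phase that comes to 12.6 kcal/mol and a barrier in free energy (low modes after Grimme, 1 M) above the reactant at its lowest located minimum at ωB97M-V/def2-TZVP//B3LYP-D3(BJ)/def2-SVP in the gas phase that comes to 12.3 kcal/mol.

Where does the step lead? The geometry calculation itself returns a -30.8 kcal/mol reaction energy in electronic energy between the minima at the two ends of the path at B3LYP-D3(BJ)/def2-SVP in the gas phase.

Its counterpart is a -35.7 kcal/mol reaction energy in electronic energy between the minima at the two ends of the path at ωB97M-V/def2-TZVP//B3LYP-D3(BJ)/def2-SVP in the gas phase.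

The step also has a -34.6 kcal/mol reaction energy in electronic energy between the separate, relaxed molecules of the two sides at ωB97M-V/def2-TZVP//B3LYP-D3(BJ)/def2-SVP in the gas phase.

The blind forecast of -40.0 kcal/mol for the reaction energy in electronic energy between the separate, relaxed molecules of the two sides at ωB97M-V/def2-TZVP//B3LYP-D3(BJ)/def2-SVP in the gas phase lies 5.4 kcal/mol under the calculated value.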